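Which bonds change in this reaction, and what sits at the atoms that take part?

Start with the groups on and next to the reacting atoms in the reaction as drawn: `CC(C)O[C:2](=[CH2:1])[N-:8][N+:6]#[C:9]c1ccccc1>>CC(C)O[C:2]1=[N:8][N:6]=[C:9](c2ccccc2)[CH2:1]1`. As drawn, from left to right, this step is a 1,5-electrocyclisation of an N-vinyl nitrile imine.

The reactant `[CH2:1]=[C:2]([N-:8][N+:6]#[C:9]c1ccccc1)OC(C)C` is an open chain running C1, C2, N8, N6, C9, with a group at each of two places along it. C1 is a methylene end: it bears two hydrogens and is joined to C2 by a double bond. C2 carries an isopropoxy group through its oxygen, and its third neighbour is N8. N8 bears a formal negative charge and no hydrogen, and its other neighbour is N6, which bears a formal positive charge. N6 is joined to C9 by a triple bond. C9, at the far end of the chain, carries a phenyl group.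

Now the bonds. C9-C1 forms, and it joins the two ends of the chain. N8-C2 rises to a double bond. C9-N6 drops to a double bond. C2-C1 drops to a single bond. N8-N6 is drawn as a single bond on both sides of the arrow. The bonds to the isopropoxy group and to the phenyl group are outside the list of bonds that change.

The drawing of the product `CC(C)O[C:2]1=[N:8][N:6]=[C:9](c2ccccc2)[CH2:1]1` carries no formal charges, and what is new in it is a five-membered ring, closed by C9-C1. In that ring C1 is a methylene group between C2 and C9, C2 bears the isopropoxy group, and C9 bears the phenyl group.

Counted from the reactant at its lowest located minimum; in this class one molecule passes through the saddle point; all at B3LYP-D3(BJ)/def2-SVP in the gas phase, the geometries and harmonic frequencies too. Vibrations keep half a quantum each even at absolute zero: the zero-point energy; its change on the way to the saddle point goes into the barrier. A correction of -0.5 kcal/mol leads from 14.6 kcal/mol in electronic energy to 14.1 kcal/mol with zero-point energy. 99 reactions of the class are counted: their median correction is -0.7 kcal/mol, and four of five run from -0.8 kcal/mol to -0.5 kcal/mol. Among these reactions a correction of -0.7 kcal/mol brought the electronic barrier to the one with zero-point energy, within a margin of 0.2 kcal/mol, in at least four cases in five. What the median correction gives here, 13.9 kcal/mol, misses the computed 14.1 kcal/mol by 0.2 kcal/mol: inside the margin.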